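`CC(C)(C)[C@H:9]1[C:8](C)=[CH:5][O:2]1`

A tert-butyl group on C9 and a methyl group on C8 flank the reacting atoms in the drawing: `CC(C)(C)[C@H:9]1[C:8](C)=[CH:5][O:2]1>>CC(C)(C)/[CH:9]=[C:8](/C)[CH:5]=[O:2]`.

The step drawn here, read from left to right, is a four-electron ring opening of a 2H-oxete.

What is the molecule on each side? The reactant `CC1=CO[C@H]1C(C)(C)C` is a four-membered ring of three carbons and one oxygen, with one carbon-carbon double bond in the ring. The product `C/C(C=O)=C/C(C)(C)C` is an open chain: an aldehyde with a carbon-carbon double bond next to its carbonyl group.

Which bonds differ between the two? O2-C9 breaks, and that opens the ring. No pair of atoms that was apart in the reactant is bonded in the product. The new double bonds lie between atoms already joined: O2-C5 rises to a double bond, and C8-C9 rises to a double bond. C5-C8 drops to a single bond.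

What becomes of the carbons? C9 is a stereocentre in the reactant and a doubly bonded carbon in the product. C5 is the aldehyde carbon of the product. Across C8-C9, the tert-butyl group and the methyl group stand on opposite sides as drawn.

Throughout this class one molecule becomes another; everything here is at B3LYP-D3(BJ)/def2-SVP in the gas phase, the geometries and harmonic frequencies too; each reaction energy is the difference between the reactant and the product, each at its lowest located minimum: what the product side has, less what the reactant side has.

The correction of this step is -0.5 kcal/mol: its reaction energy is -21.3 kcal/mol in electronic energy and -21.8 kcal/mol with zero-point energy.

The correction is a change in zero-point energy, the energy that every vibration keeps even at absolute zero: as many molecules leave as entered, and what changes is how stiff the vibrations are.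

Over 14,077 computed steps of every class in which one molecule becomes another (up to 26 non-hydrogen atoms), the correction has a median of 0.0 kcal/mol, and four in five lie between -0.9 kcal/mol and +1.8 kcal/mol; so a step of no known class is estimated by its electronic reaction energy unchanged, with 1.8 kcal/mol as the margin.

Within the class, over 319 counted steps, the correction has its median at -0.5 kcal/mol; -0.9 kcal/mol to -0.2 kcal/mol holds four of five; the step told here stands inside that range.

The reaction energy with zero-point energy of a further step of this class is estimated by its electronic reaction energy less 0.5 kcal/mol, the margin being 0.4 kcal/mol, that range's farthest reach from its median; what the margin covers is the correction's spread, not the error of a reaction energy.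

On this step the coarser rule adds nothing: -21.3 kcal/mol against -21.8 kcal/mol computed, 0.5 kcal/mol apart, inside the coarser rule's margin of 1.8 kcal/mol.

With the class's median, -21.3 kcal/mol less 0.5 kcal/mol, the estimate for this step, -21.8 kcal/mol, meets the computed value to the tenth; the nearer estimate is the class's.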